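Notes to self on the cycloaddition of `C[N-:1][N+:9]#[C:2]C(F)(F)F` with `COC(=O)[CH:7]=[CH2:8]`. Bonds that change as drawn: C2-C7 forms and N1-C8 forms. That is the whole list of bonds that are made as drawn, and nothing on it is broken outright. Inside the two partners, C7-C8 drops to a single bond, and C2-N9, drawn triple in the dipole, is drawn double in the product. The product is `COC(=O)[C@H:7]1[C:2](C(F)(F)F)=[N:9][N:1](C)[CH2:8]1`.

Reading the connectivity off the drawings: N1 carries the methyl group and the formal negative charge, N9 sits in the middle with the formal positive charge, and C2 carries the trifluoromethyl group. On the alkene, C7 is the carbon that bears the ester group and C8 is the methylene end. So the carbon end of the dipole is joined to the ester-bearing carbon, and the nitrogen end to the methylene carbon. The atoms N1, N9, C2, C7 and C8 close a ring of five, and the ring in the product has five members as well. At the saddle point, the ester carbonyl group is s-cis to the reacting C7-C8 double bond.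

Questions I want answered as I walk along the path. Where in the stretch of bond change does the transition state lie? How high is the top? Do the two new bonds change together or one after the other?

Conventions, so I do not have to look them up again: the bond orders are of Wiberg's kind, in the IAO basis and the charges are IAO charges. On the energies, barriers are counted from the complex of the two partners; unless something else is named they are given in electronic energy, in the gas phase, at B3LYP-D3(BJ)/def2-SVP.

Start on the reactant side and look at the two gaps that have to close, carbon to carbon and nitrogen to carbon. 25% into the stretch of the path in which the bonds change, the electronic energy at B3LYP-D3(BJ)/def2-SVP in the gas phase stands at 6.2 kcal/mol above the complex of the two partners; C2-C7 is 2.49 Å long (bond order 0.13), N1-C8 is 2.47 Å long (0.16).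

Next thing to locate is the top itself. In the calculation, the transition state lies at 35% of the stretch of the path in which the bonds change. The climb to that point comes out as a barrier in electronic energy above the complex of the two partners at B3LYP-D3(BJ)/def2-SVP in the gas phase that comes to 6.7 kcal/mol. A single-point energy on the same geometry gives a barrier in electronic energy above the complex of the two partners at ωB97M-V/def2-TZVP//B3LYP-D3(BJ)/def2-SVP in the gas phase that comes to 9.0 kcal/mol.

Now move past the top and check the same two contacts again, lengths and bond orders side by side, along with where the energy stands. 49% into the stretch of the path in which the bonds change, the electronic energy at B3LYP-D3(BJ)/def2-SVP in the gas phase stands at 4.9 kcal/mol above the complex of the two partners; C2-C7 is 2.24 Å long (bond order 0.35), N1-C8 is 2.19 Å long (0.39).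

That leaves the question of sequence. What does following both bond orders over the whole stretch say about the two new bonds? The computed answer: along the path N1-C8 and C2-C7 change together.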